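Before trusting any number for this step, look at what is drawn. In `C=CO[C@H:7]([CH:8]=[CH2:13])[O:12][c:11]1[cH:1][cH:9][cH:4][cH:10][cH:2]1` the carbon C7 carries four different things: a hydrogen, a vinyloxy group, the vinyl group C8-C13, and the oxygen O12 that leads to the phenyl ring at C11. Next to C11 in the ring sits C1, an unsubstituted ring carbon. The product is `C=CO/[CH:7]=[CH:8]/[CH2:13][C@H:1]1[C:11](=[O:12])[CH:2]=[CH:10][CH:4]=[CH:9]1`. Reading one against the other, C1-C13 forms and O12-C7 breaks. C11-O12 rises to a double bond, and C7-C8 rises to a double bond, while C8-C13 drops to a single bond. C1 ends up with four single bonds, so the ring as drawn is now a cyclohexadienone, with the remaining double bonds at C9-C4 and C10-C2. The vinyloxy group on C7 stays as it was drawn.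

What does the saddle point look like? In the optimised structure six of the labelled atoms, C1, C11, O12, C7, C8 and C13, form a ring in a boat shape, and bonds that change also lie outside that ring, among the other ring carbons.

How high is the barrier, and what does the product cost? A convention has to be fixed before any energy is quoted: what follows is electronic energy at B3LYP-D3(BJ)/def2-SVP in the gas phase wherever nothing else is named, with each barrier counted from the reactant at its lowest located minimum. The climb to the saddle point then comes out as a barrier in electronic energy above the reactant at its lowest located minimum at B3LYP-D3(BJ)/def2-SVP in the gas phase that comes to 33.0 kcal/mol. Across the step the calculation gives a reaction energy of 11.5 kcal/mol in electronic energy between the separate, relaxed molecules of the two sides at B3LYP-D3(BJ)/def2-SVP in the gas phase.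

How far does such a number depend on the level named beside it? The other levels are single points on the same optimised structures. Take the other basis set to begin with: the result is a barrier in electronic energy above the reactant at its lowest located minimum at B3LYP-D3(BJ)/6-31G(d)//B3LYP-D3(BJ)/def2-SVP in the gas phase that comes to 32.5 kcal/mol, and going from B3LYP-D3(BJ)/def2-SVP to B3LYP-D3(BJ)/6-31G(d)//B3LYP-D3(BJ)/def2-SVP, in electronic energy in the gas phase, moves the barrier, counted from the reactant at its lowest located minimum, by 0.4 kcal/mol, which counts as about the same. What remains once the dispersion term is left off? The answer is a barrier in electronic energy above the reactant at its lowest located minimum at B3LYP/6-31G(d)//B3LYP-D3(BJ)/def2-SVP in the gas phase that comes to 34.4 kcal/mol, and going from B3LYP-D3(BJ)/def2-SVP to B3LYP/6-31G(d)//B3LYP-D3(BJ)/def2-SVP, in electronic energy in the gas phase, raises the barrier, counted from the reactant at its lowest located minimum, by 1.5 kcal/mol. Next comes a level of another name, with a barrier in electronic energy above the reactant at its lowest located minimum at M06-2X/6-31G(d)//B3LYP-D3(BJ)/def2-SVP in the gas phase that comes to 44.2 kcal/mol; going from B3LYP-D3(BJ)/def2-SVP to M06-2X/6-31G(d)//B3LYP-D3(BJ)/def2-SVP, in electronic energy in the gas phase, raises the barrier, counted from the reactant at its lowest located minimum, by 11.2 kcal/mol. The product side there stands at a reaction energy of 14.2 kcal/mol in electronic energy between the separate, relaxed molecules of the two sides at M06-2X/6-31G(d)//B3LYP-D3(BJ)/def2-SVP in the gas phase. One level is left, and it yields a barrier in electronic energy above the reactant at its lowest located minimum at ωB97X-D/def2-SVP//B3LYP-D3(BJ)/def2-SVP in the gas phase that comes to 42.5 kcal/mol. Against the geometry's own level, going from B3LYP-D3(BJ)/def2-SVP to ωB97X-D/def2-SVP//B3LYP-D3(BJ)/def2-SVP, in electronic energy in the gas phase, raises the barrier, counted from the reactant at its lowest located minimum, by 9.5 kcal/mol.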